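Which bonds change in this step? Here it is: `[Rh+2:2]<-1<-2<-3<-4(<-[cH]5[cH-]4[cH]1[cH]3[cH]25)(<-[n:1]1c([nH]c(=O)c2c1ccc(c2)C)-c1c2c(cc[cH:5]1)cccc2)[O:6]C(C(C)(C)C)=[O:4]>>[Rh+2:2]<-1<-2<-3<-4<-5(<-[cH]6[cH]4[cH]3[cH-]1[cH]62)(<-[O:6]=C(C(C)(C)C)[OH:4])[c:5]1c(-c2[n:1]5c3c(c([nH]2)=O)cc(C)cc3)c2c(cc1)cccc2` In the drawing Rh2-C5 and H5-O4 form while C5-H5 breaks. The step is a carbon-hydrogen cleavage at rhodium in which a bound carboxylate takes the hydrogen. The ligands on Rh2 at the start include cyclopentadienyl and pivalate. A neural network potential named OrbMol v2 provided energies and structures. N1 of the quinazolinone also sits on Rh2, and the naphthyl group on the ring carbon beside N1 carries C5 and H5. O6 of the pivalate holds the metal, while O4 stays free. At the start C5 touches Rh2, although the drawing gives no bond. Once joined, Rh2, N1, the ring carbon beside it, the attached naphthyl carbon and C5 make a five-membered ring. The complex carries a single positive charge, with no counterion.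

A forecaster worked from the drawing, the type of step and a note on the start, with no number in hand. It took the metal for a cationic rhodium centre whose bare cyclopentadienyl ring left it electrophilic enough to draw electron density from the C5-H5 bond. Given the contact at the start, it placed the pivalate on O6 alone, with O4 pointing towards H5. Much of the cost had then been paid, it reasoned, leaving a concerted proton shift through a six-membered arrangement, helped by a fairly strong base, and so it foresaw a modest barrier. The naphthyl peri hydrogen, resisting coplanarity with the heterocycle, seemed to limit the driving force, yet a strong rhodium-aryl bond and an acid still held through O6 promised a mildly downhill step. At the transition state it pictured the metal-carbon bond nearly formed and the proton roughly shared between C5 and O4.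

OrbMol v2 approximates ωB97M-V/def2-TZVPD; a small network taught at that level on like steps corrected its electronic energies. Zero-point energy is missing from the electronic energies, and a hydrogen moves in this step. Numbers mean gas-phase electronic energy, measured from the starting form. The path crosses a 7.5 kcal/mol barrier. The path was traced from one starting conformer. For the barrier the guess was 10.0 kcal/mol, 2.5 kcal/mol too high. Opening the carboxylate chelate comes before this step and is not in the barrier. The end lies 11.8 kcal/mol below the start, which leaves 19.3 kcal/mol for the reverse step. For end minus start the guess was -6.0 kcal/mol, 5.8 kcal/mol too high.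

Now follow the atoms. Rh2-C5 passes from 2.55 Å through 2.20 Å at the saddle point to 2.02 Å. For Rh2-C5 in the transition state the forecast came to 2.15 Å, 0.05 Å too short. C5-H5 is 1.08 Å before the step and 1.30 Å in the transition structure. The guess for C5-H5 at the transition state, 1.36 Å, came out 0.06 Å too long. At the transition state H5-O4 is 1.36 Å, after the step 0.98 Å, and the angle C5-H5-O4 is 165° in the transition structure. Before the step Rh2-O6 is 2.03 Å, at the transition state 2.06 Å, after the step 2.14 Å. Rh2-N1 is 2.09 Å before the step, 2.10 Å at the saddle and 2.08 Å after the step. The angle N1-Rh2-C5 is 77° in the transition structure and 78° after the step, and at the transition state the angle O6-Rh2-C5 comes to 101°. The new acid stays on Rh2 through O6, with the former H5 now on O4. The other steps of the cycle were not calculated.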